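Which bonds have to be made and which broken, and between which atoms, in `[N-:3]=[N+:7]=[O:9].CC(C)(C)OC[C:5]#[CH:1]>>CC(C)(C)OC[c:5]1[o:9][n:7][n:3][cH:1]1`? The step drawn here, read from left to right, is a 1,3-dipolar cycloaddition of nitrous oxide to an alkyne. Start with what you must make: O9-C5 forms and N3-C1 forms, and both are new bonds on the product side. What is gone? No bond is cut outright, yet O9-N7 drops to a single bond, and C5-C1, a triple bond on the left, stands as a double bond once you write out the ring on the right with localised bonds. Now look at the molecules on the left. Nitrous oxide is a chain of three atoms: N3 at one end with a formal negative charge, N7 in the middle with a formal positive charge, and O9 at the other end. What sits on the alkyne? C1 carries a single hydrogen and C5 carries a methylene group. That methylene group is joined to an ether oxygen, and the oxygen to a carbon bearing three methyl groups. On the right you have one molecule, with no formal charges drawn, and it holds a five-membered ring. Which ring atoms carry anything beyond the ring? C5 bears the ether side chain and C1 bears its hydrogen. Each reaction energy is taken between the separate, relaxed molecules of the two sides; one set of geometries, optimised at B3LYP-D3(BJ)/def2-SVP, serves both levels; the energies are electronic, in the gas phase. This step's reaction energy is -44.5 kcal/mol at M06-2X/def2-TZVP and -47.7 kcal/mol at ωB97M-V/def2-TZVP, a shift of -3.2 kcal/mol. Among the 119 steps counted for this class, shifts run from -3.9 kcal/mol to -3.0 kcal/mol in eight cases of ten, with a median of -3.3 kcal/mol; this step is among those counted and lies inside that span. With a further step of this class in hand, its reaction energy at M06-2X/def2-TZVP less 3.3 kcal/mol stands for the one at ωB97M-V/def2-TZVP, with a margin of 0.6 kcal/mol (how far that span reaches from its median); it is the shift's spread that the margin measures: how near either level comes to the true value is another matter. This step by the rule: -44.5 kcal/mol less 3.3 kcal/mol comes to -47.8 kcal/mol; the value computed at ωB97M-V/def2-TZVP is -47.7 kcal/mol; the two values lie 0.1 kcal/mol apart, inside the margin; without the median shift the two values lie 3.2 kcal/mol apart.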